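Which bonds have to be made and broken in `C/[N+:9]([CH2-:3])=[CH:6]\C#N.C[Se][CH:5]=[CH2:7]>>C[Se][C@@H:5]1[CH2:3][N:9](C)[C@@H:6](C#N)[CH2:7]1`?

As drawn, from left to right, this step is a 1,3-dipolar cycloaddition of an azomethine ylide to an alkene.

You make two new bonds, C6-C7 and C3-C5, and each one joins a carbon of the ylide to a carbon of the alkene. And what is lost? Nothing comes apart altogether: C7-C5 drops to a single bond, and the carbon-nitrogen double bond of the ylide ends up as a single bond too.

What are you looking at on the left? In the ylide `[CH2-:3]/[N+:9](C)=[CH:6]/C#N`, C3 is a methylene end with a formal negative charge, N9 carries a formal positive charge and a methyl group, and C6 bears one hydrogen and the cyano group. In the alkene `[CH2:7]=[CH:5][Se]C`, C5 bears the methylseleno group and C7 is a methylene end.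

And on the right? You have one neutral molecule, `C[Se][C@H:5]1[CH2:7][C@H:6](C#N)[N:9](C)[CH2:3]1`, built around a five-membered ring of C5, C3, N9, C6 and C7. How many atoms does that ring take from each side? Three come from the ylide and two from the alkene. Both formal charges are gone, and C5 and C6 are now stereocentres, each with one hydrogen.

The level is B3LYP-D3(BJ)/def2-SVP in the gas phase, for geometries and harmonic frequencies too; in this class two molecules become one; both reaction energies are taken between the separate, relaxed molecules of the two sides, the reactant side's energy being taken off the product side's. A correction of +5.0 kcal/mol leads from this step's reaction energy of -56.1 kcal/mol in electronic energy to -51.1 kcal/mol with zero-point energy. Zero-point energy is what vibrations hold even at absolute zero; one molecule made from two has more vibrations than the two had together. Taking every class together, over 22,029 computed steps in which two molecules become one, none larger than 28 non-hydrogen atoms, the middle one of the corrections is +4.5 kcal/mol; four in five stay between +3.4 kcal/mol and +5.6 kcal/mol; a step of an unknown class can go by this: add 4.5 kcal/mol to its electronic reaction energy, give or take 1.1 kcal/mol. That margin comes from the classes counted, most of them cycloadditions, and holds less often outside them. The 449 steps counted for this class have their median correction at +5.2 kcal/mol, and four in five of the corrections lie between +4.6 kcal/mol and +6.3 kcal/mol; this step's own correction lies inside that range. For a further step of the class: add 5.2 kcal/mol to its electronic reaction energy to obtain the one with zero-point energy; margin 1.1 kcal/mol (how far that range reaches from its median); a margin here is on the correction alone, not on the reaction energy's own accuracy. Worked on this step, the rule by the count of molecules gives -51.6 kcal/mol; computed: -51.1 kcal/mol; 0.5 kcal/mol apart, inside the count's margin of 1.1 kcal/mol. With the class known, -56.1 kcal/mol plus 5.2 kcal/mol comes to -50.9 kcal/mol, which leaves 0.2 kcal/mol to the computed -51.1 kcal/mol, inside the class's margin of 1.1 kcal/mol; on this step the class's rule is the closer of the two. On the same geometries the more reliable ωB97M-V/def2-TZVP gives this step an electronic reaction energy of -64.2 kcal/mol.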